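Start with what sits around the reacting atoms in `O=[S@:1](c1cccc(Cl)c1)[O:5][CH2:6][CH:9]=[CH2:8]>>O=[S:1](c1cccc(Cl)c1)([CH2:8][CH:9]=[CH2:6])=[O:5]`: sulfur S1 carries a doubly bonded oxygen, a benzene ring with a chlorine meta to the sulfur, and the single-bonded oxygen O5, and O5 carries the allyl chain, with C6 a methylene on oxygen, C9 the alkene carbon bearing one hydrogen, and C8 the methylene end of the alkene. The step drawn here, read from left to right, is a [2,3] rearrangement of an allyl sulfinate to an allyl sulfone. The far end of the chain, C8, gets joined to the sulfur: the new bond C8-S1 forms, and C6-O5 breaks. O5-S1 rises to a double bond. Along the chain, C8-C9 drops to a single bond and C9-C6 rises to a double bond. At the saddle point the reacting atoms S1, O5, C6, C9 and C8 form a ring of five atoms. In the product S1 now bears two doubly bonded oxygens and the carbon C8, and C6 is the new methylene end of the alkene. Counted from the reactant at its lowest located minimum: electronic energies, gas phase, geometries from B3LYP-D3(BJ)/def2-SVP throughout. +1.6 kcal/mol: by so much this step's barrier moves from B3LYP/def2-SVP, 34.8 kcal/mol, to B3LYP-D3(BJ)/def2-SVP, 36.4 kcal/mol. For that change the class's median is -1.2 kcal/mol over 98 steps computed alike; eight of ten lie between -2.2 kcal/mol and +0.3 kcal/mol; this step lies over the upper end of that span. The steps scatter around the class's median move, -1.2 kcal/mol, by more than its size, so mind the allowance first; on a next step computed alike the B3LYP/def2-SVP barrier and the class's median together estimate the barrier that B3LYP-D3(BJ)/def2-SVP would give, allowance 1.5 kcal/mol: it held in eight of ten or more of these steps. By themselves this step's two barriers differ by 1.6 kcal/mol; adding the median gives 33.6 kcal/mol and leaves 2.8 kcal/mol: outside the allowance; on this step the median added makes the miss larger, not smaller. This step is one of the 98 steps counted.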